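On seeing `CC/[C:2](=[N:3]\CC(=O)OC)[N:4](C)[C:6](C)=O>>CC/[C:2]([N:3](CC(=O)OC)[C:6](C)=O)=[N:4]\C`, the forecaster thought of an acyl group passing between two nitrogens. The step drawn here, read from left to right, is a 1,3-shift of an acyl group between the two nitrogens of an amidine. In the drawn structures C6 is bonded to N4 on the left and to N3 on the right, so C6-N3 forms and C6-N4 breaks, while C2-N3 drops to a single bond and N4-C2 rises to a double bond. N3 carries a methylene that bears the ester group, N4 carries a methyl, and C2 carries an ethyl.

The forecaster pictured a closed cyclic arrangement at the saddle point, with N3, C2, N4 and C6 all bonded. The forecaster assumed that C6 would become tetrahedral-like, with partial bonds to both nitrogens. The forecaster reasoned that the lone pair on N3 would be the nucleophile. The forecaster argued that the methylene with its ester group should deaden that lone pair by pulling electron density away. The forecaster judged N4 with its simple methyl to be the better donor. From this the forecaster concluded that the forming bond to the poorer nucleophile should be slightly longer than the breaking bond. The forecaster inferred that a nearly balanced step through a symmetric-looking ring should have a central transition state. For the height of the barrier, the forecaster expected a penalty for the cyclic arrangement on top of the cost of pyramidalising the carbonyl carbon.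

The structures of the calculation can now be taken in turn, beginning with the bond that must break. The reactant has C6-N4 at 1.38 Å at the reactant end of the path, and the optimised saddle point has C6-N4 at 1.65 Å at the transition state. The forecast of 1.92 Å for C6-N4 proved 0.27 Å too long. The partner bond is approached from the other end of the path, where the calculation places C6-N3 at 1.41 Å at the product end of the path, and the saddle point has C6-N3 at 1.76 Å at the transition state. The forecast of 2.02 Å for C6-N3 proved 0.26 Å too long.

Distances alone give only part of the account of the four bonds around the amidine carbon and the acyl carbon. For what comes next, by bond order is meant the Wiberg bond order in the IAO basis, by charge the IAO charge, at B3LYP-D3(BJ)/def2-SVP. The two bonds to C6 appear at the saddle point as C6-N3 with a bond order of 0.56 at the transition state and C6-N4 with a bond order of 0.66. Within the amidine unit the corresponding structure has N4-C2 with a bond order of 1.44 and C2-N3 with a bond order of 1.38. Measured along the path, C6-N3 has covered 50% of the way to its product bond order, and C6-N4 has covered 45% of the way to its product bond order. On average the two forming and breaking bonds stand at 47% of their change in bond order, and the same structure has a synchronicity of 0.94 at the transition state. The blind forecast that the transition state would be central holds: the saddle point is central.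

The charges on the three reacting atoms can be read in pairs. On the acyl carbon the calculation sets a charge of 0.43 e on C6 at the reactant end of the path beside a charge of 0.45 e on C6 at the transition state. The departing nitrogen has a charge of -0.21 e on N4 at the reactant end of the path beside a charge of -0.20 e on N4 at the transition state. The receiving nitrogen has a charge of -0.28 e on N3 at the reactant end of the path beside a charge of -0.27 e on N3 at the transition state.

The remaining question is the height of the climb. The setting, unless another is named: free energy (low modes after Grimme, 1 atm), B3LYP-D3(BJ)/def2-TZVP//B3LYP-D3(BJ)/def2-SVP, the gas phase, with a barrier measured from the minimum at the reactant end of the path. Its response to a change of surroundings comes in two figures. Going from the gas phase to a conductor-like polarizable continuum model of acetonitrile at B3LYP-D3(BJ)/def2-SVP, in electronic energy, lowers the barrier, counted from the reactant at its lowest located minimum, by 2.0 kcal/mol. Going from the gas phase to the SMD (solvation model based on density) continuum model of acetonitrile at B3LYP-D3(BJ)/def2-SVP, in electronic energy, lowers the barrier, counted from the reactant at its lowest located minimum, by 1.8 kcal/mol. The height itself can then be followed over five levels. The barrier in free energy (low modes after Grimme, 1 atm) above the minimum at the reactant end of the path in the gas phase, always with the saddle point and the minima on both sides as optimised at B3LYP-D3(BJ)/def2-SVP, comes to 21.1 kcal/mol at B3LYP-D3(BJ)/def2-SVP, 22.5 kcal/mol at B3LYP-D3(BJ)/6-31G(d), 24.9 kcal/mol at M06-2X/6-31G(d), 25.5 kcal/mol at M06-2X/def2-TZVP and 23.3 kcal/mol at B3LYP-D3(BJ)/def2-TZVP. The blind forecast of 28.0 kcal/mol for the barrier in free energy (low modes after Grimme, 1 atm) above the minimum at the reactant end of the path at B3LYP-D3(BJ)/def2-TZVP//B3LYP-D3(BJ)/def2-SVP in the gas phase proved 4.7 kcal/mol too high.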